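Which bonds have to be made and broken in `CC[C:6](=[O:4])/[CH:1]=[C:7](/C)[O:2][C:8](=O)c1cccnc1>>CC/[C:6]([O:4][C:8](=O)c1cccnc1)=[CH:1]/[C:7](C)=[O:2]`? O4-C8 forms and O2-C8 breaks. The step drawn here, read from left to right, is a 1,5-shift of an acyl group between the two oxygens of an enol ester of a 1,3-dicarbonyl compound.

What does the reactant hold at these atoms? It is an enol ester. C6 is a ketone carbon: it bears an ethyl group, a double bond to O4 and a single bond to C1. C1 carries one hydrogen and a double bond to C7. C7 bears a methyl group and O2, and O2 is bonded to C8. C8 carries a doubly bonded oxygen of its own and a pyridine ring, in which one ring carbon stands between the nitrogen and the carbon attached to C8. As drawn, C6 and O2 stand on the same side of the C1-C7 double bond, with the methyl group across from C6.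

What changes along the chain between the two oxygens? That chain runs O4, C6, C1, C7, O2. Along it, O4-C6 drops to a single bond, C6-C1 rises to a double bond, C1-C7 drops to a single bond and C7-O2 rises to a double bond.

What is new in the product, `CC/[C:6](=[CH:1]/[C:7](C)=[O:2])[O:4][C:8](=O)c1cccnc1`? It is again an enol ester, now with O4 as the ester oxygen bonded to C8. C6 bears the ethyl group and O4 on its new double bond to C1, and C7 is a ketone carbon with its methyl group. As drawn, O4 and C7 stand on the same side of the C6-C1 double bond.

Barriers from the reactant at its lowest located minimum, in electronic energy, in the gas phase, on geometries optimised at B3LYP-D3(BJ)/def2-SVP. +1.1 kcal/mol: by so much this step's barrier moves from B3LYP-D3(BJ)/def2-SVP, 15.1 kcal/mol, to ωB97M-V/def2-TZVP, 16.2 kcal/mol. The class's own record, 160 steps computed alike: a median move of +1.8 kcal/mol, eight of ten from +1.0 kcal/mol to +2.9 kcal/mol: this step lies inside that span. Add the class's median to a barrier at B3LYP-D3(BJ)/def2-SVP: in eight of ten or more of these steps the sum lay within 1.1 kcal/mol of the barrier at ωB97M-V/def2-TZVP; on a next step of the class allow for as much. Tried on this step: 16.9 kcal/mol expected, 16.2 kcal/mol found at ωB97M-V/def2-TZVP: off by 0.7 kcal/mol, inside the allowance.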